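`CCOC(=O)[C:3]1=[CH:5][C:4](=O)[C@@H:8]1[Si](C)(C)C`

An ethyl ester group sits on C3, a trimethylsilyl group and one hydrogen on C8, one hydrogen on C5, and a carbonyl oxygen on C4. The step as drawn is `CCOC(=O)[C:3]1=[CH:5][C:4](=O)[C@@H:8]1[Si](C)(C)C>>CCOC(=O)/[C:3]([CH:5]=[C:4]=O)=[CH:8]\[Si](C)(C)C`. The step drawn here, read from left to right, is an electrocyclic ring opening of a cyclobutenone to a vinylketene.

What is each molecule? The reactant is a four-membered carbon ring, read round as C3, C5, C4, C8, with its ring double bond between C3 and C5. The stereocentre drawn at C8 is its one stereocentre. The product is an open chain, with the ketene at one end and the silyl-bearing carbon C8 at the other, and C3 between them carrying the ester group.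

Which bonds change? C4-C8 breaks, and the ring opens there. No new bond joins two atoms that were apart in the reactant. Within the chain, C4-C5 rises to a double bond, C3-C8 rises to a double bond, and C5-C3 drops to a single bond.

What do the two ends of the broken bond become? C4, a ring carbonyl carbon in the reactant, is the ketene carbon in the product, bonded to C5 and the oxygen alone. C8 is now a vinylic carbon with no stereocentre, and the C3-C8 double bond is drawn with the silyl group cis to the ester group.

Electronic energies in the gas phase are used throughout; one set of geometries, optimised at B3LYP-D3(BJ)/def2-SVP, serves both levels; each reaction energy is taken between the reactant and the product, each at its lowest located minimum.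

This step's reaction energy reads -7.2 kcal/mol at B3LYP-D3(BJ)/def2-SVP and -8.5 kcal/mol at B3LYP-D3(BJ)/def2-TZVP, a shift of -1.3 kcal/mol.

Among the 919 steps counted for this class, the shift has its median at -1.8 kcal/mol; -2.9 kcal/mol to -0.7 kcal/mol holds eight of ten; this step, one of those counted, lies inside that span.

With a further step of this class in hand, its reaction energy at B3LYP-D3(BJ)/def2-SVP less 1.8 kcal/mol stands for the one at B3LYP-D3(BJ)/def2-TZVP; the margin is 1.1 kcal/mol, as far as that span reaches from the median; it is the shift's spread that the margin measures: how near either level comes to the true value is another matter.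

For this step the rule yields -7.2 kcal/mol less 1.8 kcal/mol, that is -9.0 kcal/mol, where B3LYP-D3(BJ)/def2-TZVP gives -8.5 kcal/mol; 0.5 kcal/mol apart, inside the margin.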